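`N#C[C:9]#[N+:4][O-:7].CC(=O)/[CH:2]=[CH:1]/C(F)(F)F`

Two bonds have to be made here, C9-C2 and O7-C1. The starting materials are `N#C[C:9]#[N+:4][O-:7]`, which carries a cyano group on C9 and a formal negative charge on O7, and the alkene `CC(=O)/[CH:2]=[CH:1]/C(F)(F)F`, with an acetyl group on C2 and a trifluoromethyl group on C1. The product is `CC(=O)[C@@H:2]1[C:9](C#N)=[N:4][O:7][C@H:1]1C(F)(F)F`, and its new ring has five members: C9, N4, O7, C1 and C2.

The drawn structures show what else goes with the ring closure. C9-N4 is a triple bond in the starting material and a double bond in the product. C2-C1 drops to a single bond. No bond is cut outright, so the whole change is a shifting of bond orders around five atoms.

That leaves a chemist with some plain questions. How high is the barrier? Where on the way from the starting materials to the product does the top of the hill sit? How does each of the two new bonds stand at the two ends of the path? And does the ring close in a single go, or is there a stop on the way?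

Two conventions are needed to read what comes. For the bonds, by bond order is meant the Wiberg bond order in the IAO basis. For the energies, energies are given in electronic energy at B3LYP-D3(BJ)/def2-SVP in the gas phase, unless something else is named, and a barrier is counted from the complex of the two partners.

Start at the reactant end and look at the two gaps, the one between C9 and C2 and the one between O7 and C1. In the calculation, at 2% of the stretch of the path in which the bonds change the electronic energy at B3LYP-D3(BJ)/def2-SVP in the gas phase is 8.7 kcal/mol above the complex of the two partners, with C9-C2 at 2.63 Å (bond order 0.05), O7-C1 at 2.53 Å (0.06).

The next thing to ask about is the top of the hill. According to the computed path, the transition state lies at 34% of the stretch of the path in which the bonds change. On the character of that saddle point, judged by how far the bond changes have come, the transition state is early. The five reacting atoms form a ring there, and the acetyl carbonyl group is s-cis to the reacting C2-C1 double bond.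

How high is it? The geometry's own method gives a barrier in electronic energy above the complex of the two partners at B3LYP-D3(BJ)/def2-SVP in the gas phase that comes to 14.9 kcal/mol. A single-point energy on the same geometry yields a barrier in electronic energy above the complex of the two partners at ωB97M-V/def2-TZVP//B3LYP-D3(BJ)/def2-SVP in the gas phase that comes to 16.5 kcal/mol.

Now the two new bonds, each taken by its own midpoint. For the carbon-carbon bond, C9-C2 is half changed at 49% of the stretch of the path in which the bonds change. For the oxygen-carbon bond, O7-C1 is half changed at 55% of that stretch.

Is there any resting place between the saddle point and the ring? On this the result is plain: the path runs in one stage.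

What remains is the product end, where the same two distances are worth reading again, along with the energy. Close to the finished ring, at 99% of the stretch of the path in which the bonds change the electronic energy at B3LYP-D3(BJ)/def2-SVP in the gas phase is 25.9 kcal/mol below the complex of the two partners, with C9-C2 at 1.57 Å (bond order 0.93), O7-C1 at 1.59 Å (0.84).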